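Which bonds are made and which are broken in the step `COC(=O)[C@@H]1C[C@@:1]2(C(=O)OC)[CH:9]=[CH:6][C@@H:8]1[O:3][C:5]2=O>>COC(=O)[C@@H]1C[C:1](C(=O)OC)=[CH:9][CH:6]=[CH:8]1.O=[C:5]=[O:3]`, beginning with C1-C5 and C8-O3, and where does the step stand in its class?

As drawn, from left to right, this step is a retro-Diels-Alder loss of carbon dioxide from the bicyclic adduct of a 2-pyrone and an alkene.

C1-C5 and C8-O3 are the two bonds that break, and no two atoms that stand apart in the reactant are joined by a new bond on the product side. The reactant has C1 and C8 as its bridgeheads, and three bridges of two atoms each run between them. C9 and C6 form the first bridge, joined by a double bond, with C9 on C1 and C6 on C8. C5 and O3 form the second, a lactone link in which C5 also bears a carbonyl oxygen, with C5 on C1 and O3 on C8. A methylene group on C1 and a methine carbon on C8 form the third. C1 bears a methyl ester group, the methine carbon bears a second one, and C8, C9 and C6 bear one hydrogen each.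

Two molecules stand on the product side. One is carbon dioxide, built from C5, O3 and the carbonyl oxygen of C5, and in it O3-C5 rises to a double bond. The other is a six-membered carbon ring of C1, C9, C6, C8, the methine carbon and the methylene group. In this ring C1-C9 rises to a double bond, C6-C8 rises to a double bond, and C9-C6 drops to a single bond. C1 and C8 are drawn as stereocentres in the reactant and as doubly bonded ring carbons in the product.

Electronic energies in the gas phase are used throughout; reaction energies are differences between the separate, relaxed molecules of the two sides; both levels are run on one set of geometries, from B3LYP-D3(BJ)/def2-SVP.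

The reaction energy of this step is -14.7 kcal/mol at B3LYP/def2-SVP, -8.0 kcal/mol at B3LYP-D3(BJ)/def2-SVP: a shift of +6.7 kcal/mol.

In this class, with 384 steps counted, shifts run from +5.5 kcal/mol to +7.2 kcal/mol in eight cases of ten, with a median of +6.2 kcal/mol; this step, one of those counted, lies inside that span.

As to a further step of the class, its reaction energy at B3LYP/def2-SVP plus 6.2 kcal/mol stands for the one at B3LYP-D3(BJ)/def2-SVP; 1.0 kcal/mol is the margin (how far that span reaches from its median); that margin is on the change of level alone.

Worked on this step, -14.7 kcal/mol plus 6.2 kcal/mol makes -8.5 kcal/mol, where B3LYP-D3(BJ)/def2-SVP gives -8.0 kcal/mol; the difference, 0.5 kcal/mol, is inside the margin.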